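`O[CH:2]=[O:7].C=C[NH:9][CH3:3]`

Take the six atoms C2, O7, H3, C3, N9 and H9: at the saddle point they form the ring of reacting atoms, and every bond that changes lies inside it. On the left you have `[O:7]=[CH:2]O` and `C=C[NH:9][CH3:3]`, on the right `O[CH2:2][OH:7]` and `C=C[N:9]=[CH2:3]`. What moves? Two hydrogens cross from `C=C[NH:9][CH3:3]` to `[O:7]=[CH:2]O`. H9 leaves N9 and lands on C2, so C2-H9 forms and H9-N9 breaks. H3 leaves C3 and lands on O7, so O7-H3 forms and H3-C3 breaks. In the same step C3-N9 rises to a double bond and C2-O7 drops to a single bond.

You now have three things to ask. How high is this saddle point above the separated molecules? What is the reaction energy? And how far does each number differ from level to level?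

The saddle point and the minima on both sides were optimised at B3LYP-D3(BJ)/def2-SVP, and every other level you meet is a single point on those geometries. What follows is electronic energy at B3LYP-D3(BJ)/def2-SVP in the gas phase wherever nothing else is named, with each barrier counted from the separated molecules. How high is the step, then? The calculation gives a barrier of 65.3 kcal/mol in electronic energy above the separated molecules at B3LYP-D3(BJ)/def2-SVP in the gas phase. And the two sides of the reaction? Between them stands a 29.6 kcal/mol reaction energy in electronic energy between the separate, relaxed molecules of the two sides at B3LYP-D3(BJ)/def2-SVP in the gas phase.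

Now take away the dispersion term and keep the basis set. The step comes out with a barrier of 69.2 kcal/mol in electronic energy above the separated molecules at B3LYP/def2-SVP//B3LYP-D3(BJ)/def2-SVP in the gas phase. For the two sides you get a 29.0 kcal/mol reaction energy in electronic energy between the separate, relaxed molecules of the two sides at B3LYP/def2-SVP//B3LYP-D3(BJ)/def2-SVP in the gas phase. What does the dispersion term do to the barrier? At B3LYP-D3(BJ)/def2-SVP, in electronic energy, the D3(BJ) dispersion term lowers the barrier, counted from the separated molecules, by 3.8 kcal/mol.

Next comes another functional with another basis set. Here the step has a barrier of 73.3 kcal/mol in electronic energy above the separated molecules at M06-2X/def2-TZVP//B3LYP-D3(BJ)/def2-SVP in the gas phase. The two sides of the reaction stand apart by a 25.3 kcal/mol reaction energy in electronic energy between the separate, relaxed molecules of the two sides at M06-2X/def2-TZVP//B3LYP-D3(BJ)/def2-SVP in the gas phase. And the shift against the level of the geometry? Set against B3LYP-D3(BJ)/def2-SVP, M06-2X/def2-TZVP//B3LYP-D3(BJ)/def2-SVP raises the barrier, counted from the separated molecules, by 8.0 kcal/mol, both in electronic energy in the gas phase.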